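`CC(C)(c1ccc(Br)cc1)[C:3]#[CH:4].C[B:7](Cl)[Cl:8]`

Start with what sits on the reacting atoms. C3 carries a carbon that holds two methyl groups and a para-bromophenyl ring, and C4 carries a single hydrogen. B7 carries a methyl group and two chlorines, one of which is Cl8. The reaction as drawn is `CC(C)(c1ccc(Br)cc1)[C:3]#[CH:4].C[B:7](Cl)[Cl:8]>>CC(C)(c1ccc(Br)cc1)/[C:3](=[CH:4]/[Cl:8])[B:7](C)Cl`.

As drawn, from left to right, this step is a haloboration of an alkyne, boron and the halogen adding to one side over four centres.

The drawing fixes which bonds change. C3-B7 forms and C4-Cl8 forms, while B7-Cl8 breaks. C3-C4 stands triple on the left and double on the right. The boron atom ends up on the carbon with the quaternary neighbour, and Cl8 ends up on the carbon with the hydrogen.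

How high is the barrier of this step, then? And does that question have one answer, once the starting point of the count and the method are open to choice?

For the energies that answer this, the level is ωB97M-V/def2-TZVP//B3LYP-D3(BJ)/def2-SVP in the gas phase, the energies are given in electronic energy and a barrier is counted from the separated molecules, unless something else is named. On that footing the saddle point stands at a 19.4 kcal/mol barrier above the separated molecules, in electronic energy at ωB97M-V/def2-TZVP//B3LYP-D3(BJ)/def2-SVP in the gas phase.

The two partners also form a complex, and this minimum is a starting point of its own. Counting from it, the calculation arrives at a 25.3 kcal/mol barrier above the complex of the two partners, in electronic energy at ωB97M-V/def2-TZVP//B3LYP-D3(BJ)/def2-SVP in the gas phase.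

How far apart do the two zeros lie on the method that supplied the structures? Here counted from the complex of the two partners the barrier in electronic energy at B3LYP-D3(BJ)/def2-SVP in the gas phase is 8.2 kcal/mol higher than counted from the separated molecules. One caution: in a basis of this size each partner borrows the other's basis functions once the two are close, which lowers the complex and the transition state by a few kcal/mol against the separated molecules (basis-set superposition).

What becomes of the barrier when the structures stay and only the energy method changes? Five values stand side by side: keeping the structures of the saddle point and of the minima on both sides as B3LYP-D3(BJ)/def2-SVP gave them, the barrier in electronic energy above the separated molecules in the gas phase is 15.5 kcal/mol at B3LYP-D3(BJ)/def2-SVP, 26.3 kcal/mol at B3LYP/6-31G(d), 14.8 kcal/mol at B3LYP-D3(BJ)/6-31G(d), 17.5 kcal/mol at ωB97X-D/def2-SVP and 19.4 kcal/mol at ωB97M-V/def2-TZVP.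

Three of these values can be set against the method that supplied the structures, each with a shift of its own. To begin with, in electronic energy in the gas phase, the change from B3LYP-D3(BJ)/def2-SVP to B3LYP/6-31G(d)//B3LYP-D3(BJ)/def2-SVP raises the barrier, counted from the separated molecules, by 10.8 kcal/mol. Next, in electronic energy in the gas phase, the change from B3LYP-D3(BJ)/def2-SVP to B3LYP-D3(BJ)/6-31G(d)//B3LYP-D3(BJ)/def2-SVP moves the barrier, counted from the separated molecules, by 0.7 kcal/mol: the two values count as about the same. The third case runs as follows: in electronic energy in the gas phase, the change from B3LYP-D3(BJ)/def2-SVP to ωB97X-D/def2-SVP//B3LYP-D3(BJ)/def2-SVP raises the barrier, counted from the separated molecules, by 2.0 kcal/mol.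

Where does the step lead? Its end is the alkene with boron on C3 and Cl8 on C4.

The path closes with a reaction energy that comes to -7.4 kcal/mol between the minima at the two ends of the path, in electronic energy at ωB97M-V/def2-TZVP//B3LYP-D3(BJ)/def2-SVP in the gas phase.

The same path shows a reaction energy that comes to -9.2 kcal/mol between the minima at the two ends of the path, in electronic energy at B3LYP-D3(BJ)/def2-SVP in the gas phase.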